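Two bonds have to be made in `O=C[C:6]#[N+:5][S-:7].CC(C)C(=O)[CH:4]=[CH2:9]>>CC(C)C(=O)[C@@H:4]1[S:7][N:5]=[C:6](C=O)[CH2:9]1`: C6-C9 and S7-C4. The step drawn here, read from left to right, is a 1,3-dipolar cycloaddition of a nitrile sulfide to an alkene. Read the left side atom by atom. In `O=C[C:6]#[N+:5][S-:7]` the chain runs from the formyl group through C6 and N5 to S7, with the formal positive charge on N5 and the formal negative charge on S7. In `[CH2:9]=[CH:4]C(=O)C(C)C` the double bond joins the methylene end C9 to C4, and C4 carries the ketone carbonyl with its isopropyl group. C9 carries two hydrogens on both sides of the arrow, and C4 carries one. C6 bonds to C9 and S7 to C4, so a ring closes.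

Count the atoms on the right, in `CC(C)C(=O)[C@H:4]1[CH2:9][C:6](C=O)=[N:5][S:7]1`, and you get a five-membered ring. Walk round it: S7, N5, C6, C9, C4 and back to S7. The formyl group stays on C6, the ketone stays on C4, and N5 keeps its bond to S7. C9-C4 drops to a single bond. C6-N5 is drawn triple on the left and double on the right. Keep these labels in view for the whole walk.

Now you walk the path from the left side to the right, and you need two conventions for that. What follows is electronic energy at B3LYP-D3(BJ)/def2-SVP in the gas phase wherever nothing else is named, with each barrier counted from the complex of the two partners. The charges are IAO charges and the bond orders are of Wiberg's kind, in the IAO basis.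

Where does the transition state lie? The transition state lies at 22% of the stretch of the path in which the bonds change. Judged by how far the bond changes have come, the transition state is early. Now put your eye on the atoms C6 and C9, and on S7 and C4. 22% into the stretch of the path in which the bonds change, the electronic energy at B3LYP-D3(BJ)/def2-SVP in the gas phase stands at 6.2 kcal/mol above the complex of the two partners; C6-C9 is 2.26 Å long (bond order 0.23), S7-C4 is 3.02 Å long (0.13). How high is the barrier? In the calculation the climb comes out as a 6.2 kcal/mol barrier in electronic energy above the complex of the two partners at B3LYP-D3(BJ)/def2-SVP in the gas phase. Right beside it stands a 9.6 kcal/mol barrier in electronic energy above the complex of the two partners at ωB97M-V/def2-TZVP//B3LYP-D3(BJ)/def2-SVP in the gas phase.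

Do the two new bonds change together or one after the other? Along the path C6-C9 changes before S7-C4. C6-C9 reaches half of its change at 37% of the stretch of the path in which the bonds change, and S7-C4 reaches half of its change at 53% of that stretch. The path has a single stage.

Stay with C6-C9 and S7-C4 for one more look. 99% into the stretch of the path in which the bonds change, the electronic energy at B3LYP-D3(BJ)/def2-SVP in the gas phase stands at 35.1 kcal/mol below the complex of the two partners; C6-C9 is 1.51 Å long (bond order 0.98), S7-C4 is 2.09 Å long (0.83). At 99% of that stretch the path is not yet at its end: the energy there lies 5.7 kcal/mol above the minimum at the product end of the path. The calculation gives the step a -40.8 kcal/mol reaction energy in electronic energy between the minima at the two ends of the path at B3LYP-D3(BJ)/def2-SVP in the gas phase. For steps of this kind the more reliable ωB97M-V/def2-TZVP puts the reaction energy about 10 kcal/mol lower than B3LYP-D3(BJ)/def2-SVP does, which would make it about -51 kcal/mol for this step.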